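In the step `[Pd+:4](<-[P:2](C(C)(C)C)(C(C)(C)C)C(C)(C)C)(<-[OH:5][B-:6](O)(O)[c:3]1ccc(cc1)F)[c:1]1cn[nH]c1C(=O)Nc1sc2C(C)(OC(C)(C)Cc2c1C(N)=O)C>>[Pd:4]([c:1]1cn[nH]c1C(Nc1c(c2c(s1)C(C)(OC(C)(C)C2)C)C(N)=O)=O)([c:3]1ccc(cc1)F)(<-[OH:5][B:6](O)O)<-[P:2](C(C)(C)C)(C(C)(C)C)C(C)(C)C`, the bond Pd4-C3 is completed, and C3-B6 is lost. What happens here is the transmetalation of an aryl boronate to palladium. The drawing places a cationic palladium at the centre of the starting form and a negative charge on boron. The neural network potential OrbMol v2 gave both geometries and energies. Palladium holds C1, a ring carbon of a pyrazole whose neighbouring carbon bears an amide. The amide nitrogen leads to a thiophene fused to an oxygen-containing ring, with geminal methyl groups on both carbons flanking that oxygen, and the thiophene also carries a primary amide. Pd4 carries tri-tert-butylphosphine through P2. The remaining donor is O5, a hydroxyl oxygen that gives both of its electrons to Pd4 and stays attached to B6. Boron holds O5, further hydroxyl groups and C3, the ipso carbon of a para-fluorophenyl group, and this aryl group is the one that moves. At the start C3 is bound to B6 and already reaches the fourth site on Pd4. In the end form the aryl group sits on Pd4 through C3, the charges are gone, and boric acid hangs on palladium through O5. The potential was fitted to ωB97M-V/def2-TZVPD. The drawing leaves the geometry open. How far along is the transfer of C3 in the transition structure? Which atoms face each other across palladium, and does the hold of Pd4 on O5 loosen? What happens to boron as it loses the aryl group? In the first minimum Pd4-C3 is 2.35 Å, at the transition state 2.15 Å, in the second minimum 2.03 Å. In the first minimum C3-B6 is 1.65 Å, at the saddle point 1.99 Å. At the transition state the four atoms on Pd4 pair off, C3 across from P2 and O5 across from C1. The angle C1-Pd4-O5 is 165° in the first minimum, 162° at the saddle point and 161° in the second minimum. Pd4-O5 is 2.14 Å in the first minimum and 2.19 Å in the transition structure. B6-O5 is 1.47 Å at the transition state, against 1.54 Å in the first minimum and 1.40 Å in the second minimum. The sum of the three oxygen-boron-oxygen angles at B6 moves from 330° through 343° at the transition state to 360°. Energies are gas-phase electronic energy, measured from the starting form. The path crosses a saddle point 8.3 kcal/mol above the start. The barrier is that of a single starting conformer. The second minimum sits 3.0 kcal/mol below the first. The end form faces a barrier of 11.3 kcal/mol for the way back. No further arrangement of the groups round palladium was computed.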